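The methoxy member: `Fc1ccccc1[C:6]#[N+:9][S-:5].CO[C:1]#[C:2]C>>CO[c:1]1[c:6](-c2ccccc2F)[n:9][s:5][c:2]1C`. The hydroxymethyl member: `Fc1ccccc1[C:6]#[N+:9][S-:5].C[C:2]#[C:1]CO>>C[c:2]1[s:5][n:9][c:6](-c2ccccc2F)[c:1]1CO`.

One class holds both reactions shown: taken from left to right as drawn, either one is a 1,3-dipolar cycloaddition of a nitrile sulfide to an alkyne.

Same in both members: the left-hand side holds the nitrile sulfide, with C6, N9 and S5 in a row and an ortho-fluorophenyl group on C6, plus an alkyne, C1 triple-bonded to C2, with a methyl group on C2. N9 carries the formal plus charge and S5 the formal minus charge. The right-hand side is one neutral molecule in each case, a five-membered ring holding one sulfur, one nitrogen and three carbons. Read round that ring: C1, C6, N9, S5, C2, and back to C1. New on the right-hand side are C6-C1 and S5-C2; these are the two bonds that form, and each joins an atom of the nitrile sulfide to an alkyne carbon. Nothing is drawn as breaking outright. The triple bonds C6-N9 and C1-C2 are gone, though: each pair of atoms stays bonded, now as a ring bond, and the formal charges are gone as well.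

The one change between the members is the group on C1. In the methoxy member it is a methoxy group, its oxygen bonded directly to C1. In the hydroxymethyl member it is a hydroxymethyl group, a methylene carbon bonded to C1 and the hydroxyl oxygen on that methylene. On both sides of both reactions the group sits on C1, the atom that takes the new bond to C6, and in the ring it stands between C6 and C2.

Structures are not part of the comparison: reactants and products are those of B3LYP-D3(BJ)/def2-SVP, and so are the harmonic frequencies; only the kind of energy changes; level and medium stay B3LYP-D3(BJ)/def2-SVP and the gas phase; for both members the reaction energy is taken between the separate, relaxed molecules of the two sides, right-hand side less left-hand side; reaction energies are ranked with their signs, the more negative being the lower, and not ranked at 1.0 kcal/mol or less apart; zero-point correction means adding, for each molecule, the energy that its harmonic vibrations keep at absolute zero.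

Taken in electronic energy, the reaction energy is -81.9 kcal/mol in the methoxy member's case and -80.4 kcal/mol in the hydroxymethyl member's: the methoxy member is lower in reaction energy by 1.5 kcal/mol.

In the zero-point-corrected energy the methoxy member shows a reaction energy of -78.3 kcal/mol, the hydroxymethyl member one of -76.1 kcal/mol: the methoxy member is lower in reaction energy by 2.2 kcal/mol.

The difference, the hydroxymethyl member's reaction energy less the methoxy member's, is what a formal exchange would cost or give: the hydroxymethyl member's reaction forwards together with the methoxy member's backwards.

On going from electronic energy to the zero-point-corrected energy the reaction energy of the methoxy member shifts by +3.6 kcal/mol, the one of the hydroxymethyl member by +4.3 kcal/mol; that takes the difference from +1.5 kcal/mol to +2.2 kcal/mol: a change of 0.7 kcal/mol.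

From 281 reactions of this class 363 pairs were formed and counted: 0.1 kcal/mol is the median size of a difference's change, 4.0 kcal/mol that of a reaction energy's shift; in eight pairs out of ten the change is 0.3 kcal/mol or less; a lower member can be named in electronic energy in 186 pairs: in the zero-point-corrected energy the same member is lower in 178, the other in none, and the call is too close in 8; this pair was itself counted.

On a further pair from this class, no correction is applied: the difference in electronic energy is taken over in the zero-point-corrected energy, and eight times out of ten that misses by 0.3 kcal/mol or less; of the 186 ranked pairs the ranking survives in 178; single reaction energies are shifted at least twice as much, 4.0 kcal/mol against 0.1 kcal/mol in the median; the accuracy of the harmonic treatment is not what these counts test.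

This pair's own difference changes by 0.7 kcal/mol between the two settings, outside the rule's 0.3 kcal/mol; in electronic energy as in the zero-point-corrected energy, the lower reaction energy belongs to the methoxy member.

How often such an estimate holds was counted on some computed cases of the class; for further cases it may hold less often.

With the geometries unchanged, a better level, ωB97M-V/def2-TZVP, gives electronic reaction energies of -90.2 kcal/mol for the methoxy member and -87.2 kcal/mol for the hydroxymethyl member.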